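Start from the drawing: `CCC(=O)/[CH:6]=[CH:9]/[CH:4]=[CH:1]/COC[CH:2]=[CH2:3]>>CCC(=O)[C@@H:6]1[CH2:3][C@H:2]2COC[C@@H:1]2[CH:4]=[CH:9]1`. C6 carries the ethyl ketone and is one end of the diene, which runs through C9 and C4 to C1. C1, the other end, carries a methylene, then the ether oxygen, then a second methylene that leads to C2. C2 bears C3, a bare methylene end.

As drawn, from left to right, this step is an intramolecular Diels-Alder reaction.

C1-C2 forms and C6-C3 forms. C1-C4 drops to a single bond, C9-C6 drops to a single bond, C2-C3 drops to a single bond, and C4-C9 rises to a double bond. The product as drawn has a six-membered carbon ring fused to a five-membered ring that holds the ether oxygen. The transition state here is the trans one, with the ketone carbonyl s-cis to the C9-C6 double bond.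

How high should this be? The forecaster reasoned that the short tether would have to twist to bring C3 over C6, which should push the barrier up a bit. The forecaster expected the tether to spare the encounter cost as well. The ketone should lower the frontier orbitals of the diene, but the forecaster thought the alkene had no matching donor. For the overall energy, the forecaster reasoned that trading two pi bonds for two new single bonds should release a lot. It expected some of that to be given back, since the ketone would lose its conjugation with the diene and the trans-fused rings would cost something.

Ground rules for everything below: the level is ωB97M-V/def2-TZVP//B3LYP-D3(BJ)/def2-SVP in the gas phase and the energies are given in electronic energy, unless something else is named; a barrier is counted from the reactant at its lowest located minimum.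

The climb to the saddle point comes out as a 27.3 kcal/mol barrier in electronic energy above the reactant at its lowest located minimum at ωB97M-V/def2-TZVP//B3LYP-D3(BJ)/def2-SVP in the gas phase. The blind forecast of 25.0 kcal/mol for the barrier in electronic energy above the reactant at its lowest located minimum at ωB97M-V/def2-TZVP//B3LYP-D3(BJ)/def2-SVP in the gas phase came out 2.3 kcal/mol too low.

Now up the ladder of energy kinds. The first rung is a 28.2 kcal/mol barrier in electronic energy with zero-point energy above the reactant at its lowest located minimum at ωB97M-V/def2-TZVP//B3LYP-D3(BJ)/def2-SVP in the gas phase. The next rung is a 27.0 kcal/mol barrier in enthalpy above the reactant at its lowest located minimum at ωB97M-V/def2-TZVP//B3LYP-D3(BJ)/def2-SVP in the gas phase. The calculation then has a 31.1 kcal/mol barrier in free energy (harmonic, 1 atm) above the reactant at its lowest located minimum at ωB97M-V/def2-TZVP//B3LYP-D3(BJ)/def2-SVP in the gas phase.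

The treatment of low modes after Grimme gives each vibration an entropy between that of a harmonic oscillator and that of a free rotor, closer to the rotor the softer the vibration, while zero-point energy and enthalpy stay harmonic. With that treatment the count gives a 30.1 kcal/mol barrier in free energy (low modes after Grimme, 1 atm) above the reactant at its lowest located minimum at ωB97M-V/def2-TZVP//B3LYP-D3(BJ)/def2-SVP in the gas phase.

The standard state is the last thing on the ladder. The harmonic treatment has a 31.1 kcal/mol barrier in free energy (harmonic, 1 M) above the reactant at its lowest located minimum at ωB97M-V/def2-TZVP//B3LYP-D3(BJ)/def2-SVP in the gas phase. Its counterpart comes to a 30.1 kcal/mol barrier in free energy (low modes after Grimme, 1 M) above the reactant at its lowest located minimum at ωB97M-V/def2-TZVP//B3LYP-D3(BJ)/def2-SVP in the gas phase.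

Where does the count start? Back in electronic energy, the minimum at the reactant end of the path serves as a second zero, with a 21.0 kcal/mol barrier in electronic energy above the minimum at the reactant end of the path at ωB97M-V/def2-TZVP//B3LYP-D3(BJ)/def2-SVP in the gas phase.

Last, where the step leads. The two sides differ by a reaction energy of -33.0 kcal/mol in electronic energy between the separate, relaxed molecules of the two sides at ωB97M-V/def2-TZVP//B3LYP-D3(BJ)/def2-SVP in the gas phase. The blind forecast of -33.0 kcal/mol for the reaction energy in electronic energy between the separate, relaxed molecules of the two sides at ωB97M-V/def2-TZVP//B3LYP-D3(BJ)/def2-SVP in the gas phase came out exactly right, which counts as a hit. The path has a reaction energy of -37.0 kcal/mol in electronic energy between the minima at the two ends of the path at ωB97M-V/def2-TZVP//B3LYP-D3(BJ)/def2-SVP in the gas phase. The geometry calculation has a reaction energy of -32.0 kcal/mol in electronic energy between the minima at the two ends of the path at B3LYP-D3(BJ)/def2-SVP in the gas phase.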